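Bonds to make in `CC(=O)[N-:9][N+:5](C)=[CH2:6].CCOC(=O)[C:8]#[CH:1]>>CCOC(=O)[C:8]1=[CH:1][CH2:6][N:5](C)[N:9]1C(C)=O`: two, C6-C1 and N9-C8. Bonds to break outright: none as drawn. C6-N5 drops to a single bond, and C1-C8 goes from a triple bond to a double bond.

Reading the left side: N5 carries the methyl group and the positive formal charge, N9 carries the acetyl group and the negative formal charge, and C6 is a methylene end. In the other molecule, C8 bears the ester group and C1 bears the terminal hydrogen. So C6 ends up on the hydrogen-bearing carbon and N9 on the ester-bearing carbon, while the nitrogen-nitrogen bond stays. The product has a five-membered ring of C8, C1, C6, N5 and N9.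

As drawn, from left to right, this step is a 1,3-dipolar cycloaddition of an azomethine imine to an alkyne.

What is open: how high is the barrier to this step, and what number does each level of theory give for it? What shift separates each single point from the geometry's own level?

Geometry comes first: the saddle point and the minima on both sides were optimised at B3LYP-D3(BJ)/def2-SVP, and every other level here is a single point on those structures. For the convention, here the level is B3LYP-D3(BJ)/def2-SVP in the gas phase, energies are told in electronic energy and a barrier is measured from the separated molecules, save where something else is named. The geometry's own level gives a barrier of 2.2 kcal/mol at B3LYP-D3(BJ)/def2-SVP in the gas phase, in electronic energy, above the separated molecules. Product against reactants comes to a reaction energy of -68.1 kcal/mol at B3LYP-D3(BJ)/def2-SVP in the gas phase, in electronic energy, between the separate, relaxed molecules of the two sides.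

Next, the basis set stays and the functional changes, which brings in ωB97X-D/def2-SVP on those structures. These single points yield a barrier of 5.6 kcal/mol at ωB97X-D/def2-SVP//B3LYP-D3(BJ)/def2-SVP in the gas phase, in electronic energy, above the separated molecules. For product against reactants, the entry is a reaction energy of -74.8 kcal/mol at ωB97X-D/def2-SVP//B3LYP-D3(BJ)/def2-SVP in the gas phase, in electronic energy, between the separate, relaxed molecules of the two sides. In electronic energy in the gas phase, the change from B3LYP-D3(BJ)/def2-SVP to ωB97X-D/def2-SVP//B3LYP-D3(BJ)/def2-SVP raises the barrier, counted from the separated molecules, by 3.4 kcal/mol.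

Then that functional stays and the basis set changes, which brings in ωB97X-D/def2-TZVP, again on those structures. Here the saddle point comes out with a barrier of 9.2 kcal/mol at ωB97X-D/def2-TZVP//B3LYP-D3(BJ)/def2-SVP in the gas phase, in electronic energy, above the separated molecules. Product against reactants stands at a reaction energy of -65.9 kcal/mol at ωB97X-D/def2-TZVP//B3LYP-D3(BJ)/def2-SVP in the gas phase, in electronic energy, between the separate, relaxed molecules of the two sides. In electronic energy in the gas phase, the change from B3LYP-D3(BJ)/def2-SVP to ωB97X-D/def2-TZVP//B3LYP-D3(BJ)/def2-SVP raises the barrier, counted from the separated molecules, by 7.0 kcal/mol.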